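`N#C[C:5]1=[C:1](C#N)[C@@:11]2(c3ccoc3)[CH:8]=[CH:9][C@@H:3]1[CH2:4][CH2:7]2`

The bonds to be broken are C11-C7 and C3-C4, and no bond has to be made between atoms that are unbonded in the reactant: `N#C[C:5]1=[C:1](C#N)[C@@:11]2(c3ccoc3)[CH:8]=[CH:9][C@@H:3]1[CH2:4][CH2:7]2>>N#C[c:5]1[c:1](C#N)[c:11](-c2ccoc2)[cH:8][cH:9][cH:3]1.[CH2:4]=[CH2:7]`. As drawn, from left to right, this step is a retro-Diels-Alder loss of an alkene from a bicyclooctadiene to an arene. The reactant `N#C[C:5]1=[C:1](C#N)[C@@:11]2(c3ccoc3)[CH:8]=[CH:9][C@@H:3]1[CH2:4][CH2:7]2` has two bridgehead carbons, C11 and C3, joined by three bridges of two carbons each: C1 and C5, C8 and C9, and C7 and C4. C11 bears a furyl group, attached through a ring carbon beta to the furan oxygen, and is also bonded to C1, C8 and C7. C3 bears one hydrogen and is bonded to C5, C9 and C4. C1-C5 is a double bond, and each of its two carbons bears a cyano group. C9-C8 is also a double bond, and C9 and C8 each bear one hydrogen. C4 and C7 are methylene carbons linked by a single bond. Any two bridges make a six-membered ring with the bridgeheads, so the skeleton holds three such rings. The two bonds that break are those tying the saturated bridge to C11 and C3. With them gone, C4 and C7 leave as ethene, and C4-C7 rises to a double bond. The ring of C11, C1, C5, C3, C9 and C8 becomes the new benzene ring of `N#C[c:5]1[cH:3][cH:9][cH:8][c:11](-c2ccoc2)[c:1]1C#N`: C11-C1, C11-C8, C5-C3 and C3-C9 gain double-bond character, and C1-C5 and C9-C8 are now ring bonds of the arene. In that ring C11 bears the furyl group, C1 and C5 bear the cyano groups, and C8, C9 and C3 bear one hydrogen each. Barriers from the reactant at its lowest located minimum, in electronic energy, in the gas phase, on geometries optimised at B3LYP-D3(BJ)/def2-SVP. -2.3 kcal/mol: by so much this step's barrier moves from B3LYP-D3(BJ)/def2-SVP, 27.6 kcal/mol, to B3LYP-D3(BJ)/def2-TZVP, 25.3 kcal/mol. Of its class 78 steps are computed alike: for them that move has a median of -2.5 kcal/mol, and eight of ten lie between -2.8 kcal/mol and -2.1 kcal/mol: this step lies inside that span. For a next step of this class computed alike: add the class's median to the barrier at B3LYP-D3(BJ)/def2-SVP and allow for 0.4 kcal/mol: so near the sum came to the barrier at B3LYP-D3(BJ)/def2-TZVP in eight of ten or more of these steps. On this step itself 27.6 kcal/mol with the median added gives 25.1 kcal/mol, 0.2 kcal/mol from the 25.3 kcal/mol at B3LYP-D3(BJ)/def2-TZVP: within that allowance. B3LYP-D3(BJ)/def2-TZVP puts this step's barrier too low: on the same geometries ωB97M-V/def2-TZVP gives 34.8 kcal/mol.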